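`Br[C:8]([CH:9]=[CH2:4])=[CH2:1].O=C[C:7](Cl)=[CH2:3]`

Reading the groups off the drawing: bromine sits on C8, an inner carbon of the four-carbon chain, and its neighbour C9 carries one hydrogen. The chain ends, C1 and C4, are bare methylene carbons, with C1 attached to C8 and C4 attached to C9. On the other partner, C7 carries chlorine and a formyl group, and the carbon doubly bonded to it, C3, is a bare methylene end.

The diene is bromobutadiene, `Br[C:8]([CH:9]=[CH2:4])=[CH2:1]`, with double bonds between C1 and C8 and between C9 and C4, and a single bond between C8 and C9. The alkene is chloroacrolein, `O=C[C:7](Cl)=[CH2:3]`, an aldehyde with its chlorine on the carbon next to the formyl carbon.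

The two ends of the diene join the two alkene carbons. C4-C3 forms and C1-C7 forms in the same step, and the chain and the alkene close into a ring. C9-C8 rises to a double bond. C4-C9 drops to a single bond, C8-C1 drops to a single bond, and C3-C7 drops to a single bond. At the transition state the reacting atoms form a ring of six atoms; the diene is s-cis and the path is exo.

The product is the cyclohexene `O=C[C@:7]1(Cl)[CH2:1][C:8](Br)=[CH:9][CH2:4][CH2:3]1`. Its ring runs C7, C1, C8, C9, C4, C3 and back to C7. Bromine stays on C8, which now carries the ring's double bond to C9. Chlorine and the formyl group both stay on C7, now a stereocentre. C1 is the ring methylene between C7 and C8, and C3 and C4 are neighbouring ring methylenes on the other side.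

For this reaction's class there is a card, counted over 39 reactions that we computed ourselves; as drawn, each is a Diels-Alder reaction, and each has a path that joins its two ends; all of them are computed here along the path that puts the dienophile's carbonyl, cyano or nitro group exo (away from the diene's inner carbons) and places the carbon that bears it 1,3 to the diene's substituted carbon on the new ring, and pair a 2-substituted open-chain diene with a 1,1-disubstituted alkene. A barrier counts from the separated molecules; all energies are electronic, at ωB97M-V/def2-TZVP//B3LYP-D3(BJ)/def2-SVP in the gas phase. Eight of ten barriers of the card lie between 15.8 kcal/mol and 18.5 kcal/mol; the median is 17.6 kcal/mol. Tried on its own members, each left out in turn, the median of the others misses the calculated barrier by 1.0 kcal/mol on the mean; 90% of these estimates lie within two kcal/mol. Left out in its turn, this reaction is given 17.6 kcal/mol. The barrier from the calculation itself is 17.2 kcal/mol. This barrier lies inside the span in which eight of ten of the card's barriers lie. The estimate is 0.4 kcal/mol too high; this miss is smaller than the card's mean error, 1.0 kcal/mol. At the saddle point, for C4-C3 the card's middle eight tenths run from 1.99 Å to 2.11 Å, the card's estimate is 2.05 Å, the calculated length 2.02 Å; for C1-C7 the card's middle eight tenths run from 2.45 Å to 2.64 Å, the card's estimate is 2.53 Å, the calculated length 2.62 Å. By how far its bonds have changed, this is an early transition state.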